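`CC(C)(C)[N:3]=[N+:6]=[N-:8].C[C:4]#[C:1]Br>>CC(C)(C)[n:3]1[n:6][n:8][c:4](C)[c:1]1Br`

`Clc1ccccc1[N:3]=[N+:6]=[N-:8].C[C:4]#[C:1]Br>>C[c:4]1[n:8][n:6][n:3](-c2ccccc2Cl)[c:1]1Br`

Each of the two reactions drawn here, read from left to right, is a 1,3-dipolar cycloaddition of an azide to an alkyne.

Same in both: the alkyne, a three-carbon chain with C1 carrying bromine and C4 carrying a methyl group, and the azide unit, a chain of three nitrogens with N3 on the substituent, N6 in the middle with a formal plus charge and N8 at the end with a formal minus charge. Two bonds form, N3-C1 and N8-C4, the same pair in both reactions, and nothing breaks as drawn. C1-C4 is a triple bond in the alkyne and a ring bond in the product. The one change is the group on N3. The tert-butyl member has a quaternary carbon with three methyl groups there; the 2-chlorophenyl member has a benzene ring, bonded to N3 through one ring carbon, with chlorine on the neighbouring ring carbon. The changed group sits directly on an atom that takes a new bond, and its chlorine lies further off. Each product is a five-membered triazole ring running N3, N6, N8, C4, C1, with the group from the azide on N3, bromine on C1 and methyl on C4.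

Electronic energy and the level B3LYP-D3(BJ)/def2-SVP hold for every barrier here; for either member a barrier is the height above the separated molecules; which barrier is the lower is said only for gaps over 1.0 kcal/mol; the energies in both media rest on the geometries optimised in the gas phase.

In the gas phase the barrier is 16.3 kcal/mol for the tert-butyl member and 14.0 kcal/mol for the 2-chlorophenyl member; the 2-chlorophenyl member's is the lower by 2.3 kcal/mol.

The tert-butyl member comes to a barrier of 18.4 kcal/mol in a conductor-like polarizable continuum model of acetonitrile, the 2-chlorophenyl member to one of 15.4 kcal/mol; between the two lies a gap of 3.0 kcal/mol, the 2-chlorophenyl member being the lower.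

The barriers move by +2.1 kcal/mol for the tert-butyl member and by +1.4 kcal/mol for the 2-chlorophenyl member between the gas phase and the conductor-like model of acetonitrile; the 2-chlorophenyl member's barrier less the tert-butyl member's makes a gap of -2.3 kcal/mol before the change and of -3.0 kcal/mol after, a move of 0.7 kcal/mol.

Across 420 counted pairs of 327 reactions in this class, 2.0 kcal/mol is the median size of a barrier's move and 0.3 kcal/mol that of a gap's; eight of ten gaps move by 0.8 kcal/mol or less; among the 226 pairs with a called gap in the gas phase the order is the same in the conductor-like model of acetonitrile for 185, the other way round for none and too close to call for 41; this pair is one of those counted.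

Where a further pair of the class comes in, the gap in the conductor-like model of acetonitrile is estimated as the gap in the gas phase, plus or minus 0.8 kcal/mol in eight cases of ten; a barrier by itself moves by 2.0 kcal/mol in the median, at least twice as far as a gap (0.3 kcal/mol); none of these numbers says how accurate the continuum model is.

The gap of this pair moves by 0.7 kcal/mol, which lies within the 0.8 kcal/mol of eight in ten; the order of the two holds, with the 2-chlorophenyl member the lower in the gas phase as in the conductor-like model of acetonitrile.

How often such an estimate holds was counted on some computed cases of the class; for further cases it may hold less often.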